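What can be trusted before any number arrives? The drawings. In `CO[C:1]([CH:3]=[CH2:5])=[CH2:8]` a methoxy group sits on C1, the methylene end C8 is joined to C1, and C3 carries the other methylene end, C5. In `O=[N+]([O-])/[CH:7]=[CH:4]/C(F)(F)F` the nitro group sits on C7, the trifluoromethyl group sits on C4, and a double bond joins these two carbons.

Which bonds have to form? The two molecules can meet in two ways. The para paths form C5-C7 and C8-C4, as in `CO[C:1]([CH:3]=[CH2:5])=[CH2:8].O=[N+]([O-])/[CH:7]=[CH:4]/C(F)(F)F>>CO[C:1]1=[CH:3][CH2:5][C@H:7]([N+](=O)[O-])[C@@H:4](C(F)(F)F)[CH2:8]1`. The meta paths form C5-C4 and C8-C7, as in `CO[C:1]([CH:3]=[CH2:5])=[CH2:8].O=[N+]([O-])/[CH:7]=[CH:4]/C(F)(F)F>>CO[C:1]1=[CH:3][CH2:5][C@H:4](C(F)(F)F)[C@@H:7]([N+](=O)[O-])[CH2:8]1`. Each pairing comes as an endo and an exo path, which gives four members. On each of them the reacting atoms form a ring of six atoms at the transition state. On each of them C3-C1 rises to a double bond, while C5-C3, C1-C8 and C7-C4 each drops to a single bond.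

What might separate the four? The forecaster reasoned that the methoxy group would make C8 the most nucleophilic end of the diene. It reasoned that the nitro group would make C4 the most electrophilic site, with the trifluoromethyl group reinforcing that polarization, though this last point is probably mistaken, since an electron-withdrawing group on C4 tends to polarize the double bond the other way. Matching those two atoms would mean the para pairing, and the meta paths should have clearly higher barriers. Within each pairing, exo should be somewhat worse than endo, since the nitro group would lose a stabilizing orbital contact with the diene. That penalty should be smaller than the regiochemical one. The order to expect would be endo para, exo para, endo meta, exo meta, from the lowest barrier up.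

For the energies, the level is ωB97M-V/def2-TZVP//B3LYP-D3(BJ)/def2-SVP in the gas phase, the energies are given in electronic energy and a barrier is counted from the separated molecules, unless something else is named. The blind forecast that the barriers would rise in the order the endo para path, the exo para path, the endo meta path and the exo meta path holds as far as the calculation tells them apart: in rising order of the barrier in electronic energy above the separated molecules at ωB97M-V/def2-TZVP//B3LYP-D3(BJ)/def2-SVP in the gas phase: the endo para path, 10.2 kcal/mol, and the exo para path, 11.1 kcal/mol, about the same; the endo meta path, 12.3 kcal/mol; the exo meta path, 13.4 kcal/mol.

What do the saddle points look like? Do the two new bonds stand at equal lengths? On the para side, C5-C7 at the transition state of the endo para path, 2.70 Å, is longer than C8-C4, 2.16 Å, and C5-C7 at the transition state of the exo para path, 2.57 Å, is longer than C8-C4, 2.07 Å. On the meta side, C5-C4 at the transition state of the endo meta path, 2.22 Å, is shorter than C8-C7, 2.30 Å, and C8-C7 at the transition state of the exo meta path, 2.36 Å, is longer than C5-C4, 2.16 Å. Lengths are one measure, and bond orders are another. The bond orders are of Wiberg's kind, in the IAO basis, at B3LYP-D3(BJ)/def2-SVP. At the transition state of the endo para path, C8-C4 is further along than C5-C7, and at the transition state of the exo para path, C5-C7 is less advanced than C8-C4.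

Can the two para barriers be told apart? The barrier in electronic energy above the separated molecules at ωB97M-V/def2-TZVP//B3LYP-D3(BJ)/def2-SVP in the gas phase of the endo para path and that of the exo para path lie 0.9 kcal/mol apart, which counts as about the same. The endo para path and the exo para path lie too close to name a winner. And the meta paths, set against the endo para path? The barrier in electronic energy above the separated molecules at ωB97M-V/def2-TZVP//B3LYP-D3(BJ)/def2-SVP in the gas phase of the endo para path lies 2.1 kcal/mol below that of the endo meta path. For the other meta path, the barrier in electronic energy above the separated molecules at ωB97M-V/def2-TZVP//B3LYP-D3(BJ)/def2-SVP in the gas phase of the endo para path lies 3.2 kcal/mol below that of the exo meta path. The series as a whole spans a range of 3.2 kcal/mol between the lowest and the highest value of the barrier in electronic energy above the separated molecules at ωB97M-V/def2-TZVP//B3LYP-D3(BJ)/def2-SVP in the gas phase in the series.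

What else separates the four transition states? How evenly do the two bonds form at each? In rising order of the synchronicity at the transition state: the endo para path, 0.48; the exo para path, 0.57; the exo meta path, 0.86, and the endo meta path, 0.91, about the same. And how far have they come? On average the two forming bonds stand at 24% of their change in bond order at the transition state of the endo para path, and on average the two forming bonds stand at 32% of their change in bond order at the transition state of the exo para path. Next come the meta paths: on average the two forming bonds stand at 32% of their change in bond order at the transition state of the endo meta path, and on average the two forming bonds stand at 34% of their change in bond order at the transition state of the exo meta path. The transition state is early in all four paths.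

What of the products? In rising order of the reaction energy in electronic energy between the separate, relaxed molecules of the two sides at ωB97M-V/def2-TZVP//B3LYP-D3(BJ)/def2-SVP in the gas phase: the endo para path, -55.4 kcal/mol, and the exo para path, -55.4 kcal/mol, and the endo meta path, -55.0 kcal/mol, and the exo meta path, -54.9 kcal/mol, about the same.

One check remains for a sceptic: how far do the barriers hang on the method? Beside the figures above stands a barrier of 1.0 kcal/mol in electronic energy above the separated molecules at B3LYP-D3(BJ)/def2-SVP in the gas phase on the endo para path. Then comes a barrier of 1.8 kcal/mol in electronic energy above the separated molecules at B3LYP-D3(BJ)/def2-SVP in the gas phase on the exo para path. Next comes a barrier of 3.5 kcal/mol in electronic energy above the separated molecules at B3LYP-D3(BJ)/def2-SVP in the gas phase on the endo meta path. There is also a barrier of 5.3 kcal/mol in electronic energy above the separated molecules at B3LYP-D3(BJ)/def2-SVP in the gas phase on the exo meta path.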